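In `C1CC([C@@H:4]2[O:5][O:8][O:6][CH2:2]2)C1>>[O+:6]([O-:8])=[CH2:2].C1CC([CH:4]=[O:5])C1` two bonds have to break, C2-C4 and O8-O5. The step drawn here, read from left to right, is a cycloreversion of a primary ozonide to a carbonyl oxide and a carbonyl compound. The reactant `C1CC([C@H:4]2[CH2:2][O:6][O:8][O:5]2)C1` is a five-membered ring running C4, O5, O8, O6, C2 and back to C4, with its three oxygens in an unbroken row between the two carbons. C4 carries one hydrogen and a cyclobutyl ring and is a stereocentre as drawn; C2 is a methylene carbon with two hydrogens. Breaking the two bonds cuts the five-membered ring into two molecules. One is the carbonyl oxide `[CH2:2]=[O+:6][O-:8]`, where C2-O6 rises to a double bond, O6 bears a positive charge and O8 a negative one. The other is the aldehyde `[O:5]=[CH:4]C1CCC1`, where O5-C4 rises to a double bond and C4 is the aldehyde carbon. Counted from the reactant at its lowest located minimum: electronic energies, gas phase, geometries from B3LYP-D3(BJ)/def2-SVP throughout. The barrier of this step: 29.1 kcal/mol at M06-2X/def2-TZVP; 27.5 kcal/mol at ωB97M-V/def2-TZVP; the move, -1.6 kcal/mol. Its class, 31 steps computed alike, has a median of -1.4 kcal/mol for that change, with eight of ten from -1.8 kcal/mol to -1.3 kcal/mol: this step lies inside that span. For a next step computed alike expect the barrier at ωB97M-V/def2-TZVP within 0.4 kcal/mol of its barrier at M06-2X/def2-TZVP plus the class's median: of the steps counted, eight of ten or more bear that out. With nothing added this step's barriers at M06-2X/def2-TZVP and at ωB97M-V/def2-TZVP lie 1.6 kcal/mol apart; with the median added the sum reads 27.7 kcal/mol and misses by 0.2 kcal/mol: within the allowance. This step is one of the 31 steps counted. ωB97M-V/def2-TZVP puts the barriers of this class too high, and here B3LYP-D3(BJ)/def2-SVP happens to be the better guide: in the gas phase it gives this step an electronic barrier of 18.7 kcal/mol above the reactant at its lowest located minimum.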